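Let us begin with what the forecaster has: the structures, the list of bonds that change, the level, the medium and the question. It has no number of the calculation. On the board we write `CO[C:5]1=[C:3](C2CCC2)[CH2:9][O:6][C:4](=O)[CH2:7]1>>CO[C:5]([C:3](C1CCC1)=[CH2:9])=[CH2:7].O=[C:4]=[O:6]`.

As drawn, from left to right, this step is a retro-hetero-Diels-Alder loss of carbon dioxide from a 3,6-dihydro-2-pyranone to a diene.

Let us stay with the drawing for a moment and read it before anything else. The ring on the left has six atoms. Walking round it, C5 carries the methoxy group and C3 carries the cyclobutyl group, and these two atoms share the ring double bond. Then come the methylene C9, the ring oxygen O6, the carbonyl carbon C4 and the methylene C7, which closes back to C5. Two bonds break: C7-C4 and C9-O6. C4 leaves with O6 and its carbonyl oxygen as carbon dioxide. C5-C3 drops to a single bond, while C7-C5, C3-C9 and O6-C4 each rise to a double bond, and that gives the carbon dioxide and the diene with its two methylene ends.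

Now the forecaster's reasoning. The forecaster reasoned that both bonds would break in one transition state. The forecaster expected that transition state to sit near the middle of the path. It reasoned that the methoxy group on C5 would act as a donor and would make the breaking bonds easier to stretch. The forecaster judged the step to be demanding even with that help. The forecaster reasoned that the carbon-oxygen bond would be the weaker and more polar of the two. It expected C9-O6 to stretch further than C7-C4 at the transition state. The forecaster guessed a length for each of these bonds and a height for the barrier.

With that on the board, we turn to the calculation. It locates a saddle point with a single imaginary frequency of 353i cm-1.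

Take the carbon-carbon bond. The path opens with a C7-C4 distance of 1.52 Å at the reactant end of the path, and the saddle point carries a C7-C4 distance of 1.66 Å at the transition state. The forecast of 2.15 Å for C7-C4 is 0.49 Å longer than the calculated value.

The carbon-oxygen bond is the other one to follow. Here we start from a C9-O6 distance of 1.43 Å at the reactant end of the path and arrive at a C9-O6 distance of 2.18 Å at the transition state. The forecast of 2.25 Å for C9-O6 is 0.07 Å longer than the calculated value and counts as a hit.

Next we can ask how high the pass is. What follows is electronic energy at ωB97X-D/def2-TZVP on geometries from B3LYP-D3(BJ)/def2-SVP in the gas phase wherever nothing else is named, with each barrier counted from the minimum at the reactant end of the path. Across the whole step the calculation has a reaction energy of -5.3 kcal/mol in electronic energy between the minima at the two ends of the path at ωB97X-D/def2-TZVP//B3LYP-D3(BJ)/def2-SVP in the gas phase. The climb comes out as a 32.9 kcal/mol barrier in electronic energy above the minimum at the reactant end of the path at ωB97X-D/def2-TZVP//B3LYP-D3(BJ)/def2-SVP in the gas phase. The blind forecast of 33.0 kcal/mol for the barrier in electronic energy above the minimum at the reactant end of the path at ωB97X-D/def2-TZVP//B3LYP-D3(BJ)/def2-SVP in the gas phase lies 0.1 kcal/mol over the calculated value and counts as a hit.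

That leaves the look of the saddle point, and for this we go to the bonds themselves. The bond orders are of Wiberg's kind, in the IAO basis and the charges are IAO charges, at B3LYP-D3(BJ)/def2-SVP. The two breaking bonds show a C7-C4 bond order of 0.74 at the transition state and a C9-O6 bond order of 0.28. Three other bonds on our list carry a C7-C5 bond order of 1.15, a C3-C9 bond order of 1.50 and an O6-C4 bond order of 1.46. Beside them stands a C5-C3 bond order of 1.30.

How far have the two breaking bonds come? C7-C4 has made 23% of its change in bond order, and C9-O6 has made 70% of its change in bond order. Along the path C7-C4 lags behind C9-O6. The motion at the saddle point tells us something too: of the stretching of the two breaking bonds in the imaginary mode, C9-O6 makes up 79%. The path has a single stage. Putting a figure on the pair, on average the two breaking bonds stand at 46% of their change in bond order at the transition state, and the calculation has a synchronicity of 0.49 at the transition state. The blind forecast that the transition state would be central holds: this is a central transition state.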